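A: Here is the step: `C[C:7](=[CH2:9])[O:6][CH2:5]/[CH:1]=[CH:4]/Oc1ccccc1>>C[C:7]([CH2:9][C@H:4](Oc1ccccc1)[CH:1]=[CH2:5])=[O:6]`. The forecaster's first thought on seeing it was that the whole change should pass through one concerted shift in a ring of six atoms.

B: What class does the step belong to?

A: The step drawn here, read from left to right, is a Claisen-type [3,3]-sigmatropic rearrangement of an allyl vinyl or allyl aryl ether, sulfide or amine.

B: Read me the structures before anything else.

A: C7 carries a methyl group, is bonded to O6 and holds C9 by a double bond. O6 is joined to the methylene carbon C5, C5 is joined to C1, and C1 holds C4 by a double bond. C4 bears the phenoxy group.

B: And which bonds change?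

A: C9-C4 forms and O6-C5 breaks. C7-O6 rises to a double bond and C5-C1 rises to a double bond, while C9-C7 drops to a single bond and C1-C4 drops to a single bond. As drawn, the product has C4 bonded to the phenoxy oxygen, to C1 and to C9, and C7 is the carbonyl carbon of a methyl ketone.

B: What did the methyl group on C7 mean to the forecaster?

A: The forecaster reasoned that it would stabilize the developing carbonyl character at C7 and lower the barrier somewhat against the unsubstituted ether.

B: And the phenoxy group on C4?

A: The forecaster expected it to trim the barrier modestly as well. The forecaster reasoned that its oxygen would stabilize positive charge on the allylic fragment as the carbon-oxygen bond loosened. The forecaster expected O6-C5 to stretch further than usual. It expected C9-C4 to stay rather long, since the phenoxy group should disfavor tight approach.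

B: Where would that leave the transition state along the path?

A: The forecaster concluded that the transition state would be central.

B: Now the calculation. How high is the climb?

A: A convention for the energies: unless the sentence names something else, read every energy as electronic energy at ωB97M-V/def2-TZVP on geometries from B3LYP-D3(BJ)/def2-SVP in the gas phase and every barrier as measured from the reactant at its lowest located minimum. The calculation gives a barrier of 31.4 kcal/mol in electronic energy above the reactant at its lowest located minimum at ωB97M-V/def2-TZVP//B3LYP-D3(BJ)/def2-SVP in the gas phase. The blind forecast of 27.0 kcal/mol for the barrier in electronic energy above the reactant at its lowest located minimum at ωB97M-V/def2-TZVP//B3LYP-D3(BJ)/def2-SVP in the gas phase came out 4.4 kcal/mol too low.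

B: And the far end of the step?

A: Next comes a reaction energy of -19.4 kcal/mol in electronic energy between the reactant and the product, each at its lowest located minimum at ωB97M-V/def2-TZVP//B3LYP-D3(BJ)/def2-SVP in the gas phase.

B: How long is the breaking bond at the top of the climb?

A: Computed values are O6-C5 at 1.42 Å at the reactant end of the path and O6-C5 at 1.98 Å at the transition state. The forecast of 1.95 Å for O6-C5 came out 0.03 Å too short, which counts as a hit.

B: The forming bond?

A: The optimised structures give C9-C4 at 1.54 Å at the product end of the path and C9-C4 at 2.39 Å at the transition state. The forecast of 2.28 Å for C9-C4 came out 0.11 Å too short, which counts as a hit.

B: How do the remaining ring bonds stand at that point?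

A: A convention for the bonds: the charges are IAO charges and the bond orders are of Wiberg's kind, in the IAO basis, at B3LYP-D3(BJ)/def2-SVP. The transition state has a bond order of 1.39 for C7-O6 at the transition state and a bond order of 1.45 for C5-C1. Beside them stand a bond order of 1.48 for C9-C7 and a bond order of 1.43 for C1-C4.

B: And how far have the forming and breaking bonds come?

A: The transition state holds a bond order of 0.38 for O6-C5 and a bond order of 0.29 for C9-C4. O6-C5 has made 59% of its change in bond order, and C9-C4 has made 30% of its change in bond order. O6-C5 is further along than C9-C4 at the transition state. The two forming and breaking bonds have made 44% of their change in bond order on average at the transition state. The calculation assigns a synchronicity of 0.67 at the transition state. The path runs in one stage. The blind forecast that the transition state would be central holds: the saddle point is central.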